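What can be read off the drawings before any energy is asked for? In `CS[c:8]1o[cH:6][cH:1][cH:2]1` a five-membered ring holds an oxygen atom between C8 and C6. C8 bears a methylthio group, while C6, C1 and C2 each bear a hydrogen. In `C/[CH:5]=[CH:7]\C#N` the double bond C7-C5 has a cyano group on C7 and a methyl group on C5, on the same side. The product `CS[C@:8]12O[C@H:6]([CH:1]=[CH:2]1)[C@H:5](C)[C@@H:7]2C#N` has C8-C7 and C6-C5 as new bonds. C8-C2, C1-C6 and C7-C5 each drop to a single bond, and C2-C1 rises to a double bond. The reacting atoms form a ring of six atoms at the transition state, in the endo shape.

The forecaster reasoned that the oxygen ring gives up its cyclic stabilisation in this step, so the release of energy should stay moderate. It reasoned that the sulfur group makes the diene a donor and that the cyano group makes the alkene an acceptor. The forecaster judged that the given pairing of ends suits this polarity, which should help the climb. The methyl group on C5 and the methylthio group on C8 were expected to get in the way of the two new bonds, and were expected to cost something in the product too.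

How high is the climb, and by which convention? To settle that: energies are given in electronic energy at ωB97M-V/def2-TZVP//B3LYP-D3(BJ)/def2-SVP in the gas phase, unless something else is named, and a barrier is counted from the separated molecules. The saddle point then stands at a barrier of 19.4 kcal/mol in electronic energy above the separated molecules at ωB97M-V/def2-TZVP//B3LYP-D3(BJ)/def2-SVP in the gas phase. On this height, the blind forecast of 23.0 kcal/mol for the barrier in electronic energy above the separated molecules at ωB97M-V/def2-TZVP//B3LYP-D3(BJ)/def2-SVP in the gas phase was 3.6 kcal/mol too high. For the two ends of the step, the computed result is a reaction energy in electronic energy between the separate, relaxed molecules of the two sides at ωB97M-V/def2-TZVP//B3LYP-D3(BJ)/def2-SVP in the gas phase that comes to -13.7 kcal/mol. The blind forecast of -13.0 kcal/mol for the reaction energy in electronic energy between the separate, relaxed molecules of the two sides at ωB97M-V/def2-TZVP//B3LYP-D3(BJ)/def2-SVP in the gas phase was 0.7 kcal/mol too high, which counts as a hit.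

From where else can one count? The two partners form a complex, and from it the same saddle point means a barrier of 26.5 kcal/mol in electronic energy above the complex of the two partners at ωB97M-V/def2-TZVP//B3LYP-D3(BJ)/def2-SVP in the gas phase.

What do other levels say on the same geometries? Side by side, the barrier in electronic energy above the separated molecules in the gas phase, always with the saddle point and the minima on both sides as optimised at B3LYP-D3(BJ)/def2-SVP, comes to 15.0 kcal/mol at B3LYP-D3(BJ)/def2-SVP, 14.1 kcal/mol at B3LYP-D3(BJ)/6-31G(d), 18.8 kcal/mol at ωB97X-D/6-311+G(d,p), 21.2 kcal/mol at ωB97X-D/def2-TZVP and 19.4 kcal/mol at ωB97M-V/def2-TZVP. Against the geometry's own level, in electronic energy in the gas phase, the change from B3LYP-D3(BJ)/def2-SVP to B3LYP-D3(BJ)/6-31G(d)//B3LYP-D3(BJ)/def2-SVP moves the barrier, counted from the separated molecules, by 0.9 kcal/mol, which counts as about the same. Next, in electronic energy in the gas phase, the change from B3LYP-D3(BJ)/def2-SVP to ωB97X-D/6-311+G(d,p)//B3LYP-D3(BJ)/def2-SVP raises the barrier, counted from the separated molecules, by 3.8 kcal/mol. Finally, in electronic energy in the gas phase, the change from B3LYP-D3(BJ)/def2-SVP to ωB97X-D/def2-TZVP//B3LYP-D3(BJ)/def2-SVP raises the barrier, counted from the separated molecules, by 6.3 kcal/mol.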